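In `FC(F)(F)[C:3]#[N+:2][S-:8].C/[CH:5]=[N:4]/c1ccc(Cl)cc1>>C[C@H:5]1[C:3](C(F)(F)F)=[N:2][S:8][N:4]1c1ccc(Cl)cc1` the new bonds to be made are C3-C5 and S8-N4. As drawn, from left to right, this step is a 1,3-dipolar cycloaddition of a nitrile sulfide to an imine. This way round is one of two ways in which these two partners could add; calculation alone does not settle which way such partners take in an experiment.

The left-hand partner is a chain of three atoms, C3, N2 and S8. C3 is triple-bonded to N2, N2 bears the formal plus charge, and S8, at the end of the chain, bears the formal minus charge. The trifluoromethyl group is the other substituent on C3. The right-hand partner is an imine with C5 double-bonded to N4. C5 carries a methyl group and one hydrogen, and N4 carries a phenyl ring with chlorine para to the nitrogen.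

The product is a five-membered ring of two carbons, two nitrogens and one sulfur, and it has no formal charges. No pair of bonded atoms comes apart in this step. What goes is one of the three links of C3-N2, which stands as a double bond in the product, and one of the two links of C5-N4, which drops to a single bond. S8, the end atom of the chain on the left, has two nitrogen neighbours in the product, N2 and N4. N4 has three neighbours there: S8, C5 and a carbon of the aromatic ring. C5 has four different substituents in the product, namely methyl, hydrogen, C3 and N4, and it is drawn with one configuration.

Reaction energies are differences between the separate, relaxed molecules of the two sides; one set of geometries, optimised at B3LYP-D3(BJ)/def2-SVP, serves both levels; all energies are electronic energies in the gas phase. This step's reaction energy reads -35.4 kcal/mol at B3LYP-D3(BJ)/def2-SVP and -45.0 kcal/mol at ωB97M-V/def2-TZVP; the shift is -9.6 kcal/mol. For this class (69 counted steps), the shift has its median at -5.4 kcal/mol; -6.8 kcal/mol to -4.4 kcal/mol holds eight of ten; not among those counted, this step lies under that span. For a further step in this class, take 5.4 kcal/mol off the value at B3LYP-D3(BJ)/def2-SVP, and the result estimates its reaction energy at ωB97M-V/def2-TZVP, give or take 1.4 kcal/mol, that span's farthest reach from its median; it is the shift's spread that the margin measures: how near either level comes to the true value is another matter. Worked on this step, -35.4 kcal/mol less 5.4 kcal/mol makes -40.8 kcal/mol, where ωB97M-V/def2-TZVP gives -45.0 kcal/mol; 4.2 kcal/mol apart, outside the margin.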